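I start with the drawing and stick to what it shows. One molecule is `CC(=O)/[CH:3]=[N+:5](/C)[O-:4]`. C3 carries one hydrogen and an acetyl group. C3 is double-bonded to N5. N5 carries a methyl group and O4. The drawing puts a positive charge on N5 and a negative charge on O4. The other molecule is `CN(C)[C:9]#[C:1]C`. C9 carries a dimethylamino group. C1 carries a methyl group. C1 and C9 share a triple bond. Now the other side: `CC(=O)[C@H:3]1[N:5](C)[O:4][C:9](N(C)C)=[C:1]1C`. I read the ring off it. C3 is joined to N5, N5 to O4, O4 to C9, C9 to C1, and C1 back to C3, so the ring has five atoms. Both charges are gone in the ring as drawn. The acetyl group stays on C3, the dimethylamino group stays on C9, and the methyl group stays on C1.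

As drawn, from left to right, this step is a 1,3-dipolar cycloaddition of a nitrone to an alkyne.

Two bonds form, C3-C1 and O4-C9. C3-N5 drops to a single bond. C1-C9 is triple on the left and double on the right. That is my list, and I commit to it.

I fix the terms before any number. Unless the sentence names something else, read every energy as electronic energy at B3LYP-D3(BJ)/def2-SVP in the gas phase and every barrier as measured from the complex of the two partners. The bond orders are of Wiberg's kind, in the IAO basis.

I put my eye on C3-C1 and O4-C9: at 26% of the stretch of the path in which the bonds change, the electronic energy at B3LYP-D3(BJ)/def2-SVP in the gas phase is 14.9 kcal/mol above the complex of the two partners, with C3-C1 at 2.21 Å (bond order 0.27), O4-C9 at 2.42 Å (0.16).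

Where does the transition state lie? 35% of the stretch of the path in which the bonds change lies before the transition state. How high is that climb? The calculation gives a barrier of 15.7 kcal/mol at B3LYP-D3(BJ)/def2-SVP in the gas phase, in electronic energy, above the complex of the two partners. Beside it stands a barrier of 17.2 kcal/mol at ωB97M-V/def2-TZVP//B3LYP-D3(BJ)/def2-SVP in the gas phase, in electronic energy, above the complex of the two partners.

Is the transition state early or late? Early or late is judged here by the bond orders: on average the two forming bonds have come 31% of their way at the transition state (early under 40%, late over 60%), which makes it early; the place on the way, in per cent of the stretch, is a second measure. Which of the two forming bonds has come further there? C3-C1 is further along than O4-C9 at the transition state.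

Do C3-C1 and O4-C9 change together or one after the other? Along the path O4-C9 lags behind C3-C1. At what place on the stretch does each of them reach the middle of its change? C3-C1 reaches half of its change at 41% of the stretch of the path in which the bonds change, and O4-C9 reaches half of its change at 64% of that stretch. The path has a single stage.

Next I return to C3-C1 and O4-C9: at 77% of the stretch of the path in which the bonds change, the electronic energy at B3LYP-D3(BJ)/def2-SVP in the gas phase is 9.8 kcal/mol below the complex of the two partners, with C3-C1 at 1.57 Å (bond order 0.90), O4-C9 at 1.82 Å (0.64). The path goes on beyond the point at 77% of that stretch: the energy there is still 29.8 kcal/mol above the minimum at the product end of the path. The step as a whole has a reaction energy of -39.6 kcal/mol at B3LYP-D3(BJ)/def2-SVP in the gas phase, in electronic energy, between the minima at the two ends of the path.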